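How high is the barrier for this turn? I start with the drawing.

`c1c(-c2cnc(N)c(c2)C(F)(F)F)ccc2[n:3][c:2]([NH:6][C:1](=[O:4])C)n(c21)C`

I see a benzimidazole with a methyl on one ring nitrogen and an aryl ring on the benzene part. That aryl ring is a pyridine carrying an amino group and a trifluoromethyl group. I set both aside. My eye goes to C2, the ring carbon between the two nitrogens. It carries N6, and N6 carries H6 and an acetyl group. C1-O4 is the carbonyl. C1-N6 is the moving bond. No bond forms or breaks: this is a turn around the bond from carbon to nitrogen in an N-aryl amide. I need one source for every figure. Both energies and geometries were computed with a neural network potential named OrbMol v2.

The forecaster took the form at the outset for the less usual amide, with the benzimidazole carbon C2 on the same side as the acetyl methyl, and judged it a shallow minimum that paid a steric price. It placed the finish lower, as the normal secondary amide arrangement, yet it held the gain to a limited one, for O4 then faced either the lone pair of N3 or the methyl on the ring nitrogen. It pictured O4 near that methyl with some twist about C2-N6, eased by the wide exterior angles of the five-membered ring. For the barrier it looked to the lost overlap between the N6 lone pair and the carbonyl. The electron-poor ring already drew on that lone pair, the gas phase gave the amide no polar help, and the higher starting form trimmed the climb, so it placed the barrier below that of a simple amide. At the top it saw C1-N6 stretching as the bond gave up its partial double character.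

Now the calculation. The potential imitates ωB97M-V/def2-TZVPD. I read the energies first. Counting starts at the starting minimum, in gas-phase electronic energy. The path passes through a saddle point 14.6 kcal/mol above the start. One initial conformer stands behind the barrier. On the barrier the forecaster gave 13.0 kcal/mol, which is 1.6 kcal/mol too low. From the same top I read a barrier of 15.9 kcal/mol for the way back. Counted from the start, the final form is 1.3 kcal/mol lower. On end minus start the forecaster offered -3.0 kcal/mol, which is 1.7 kcal/mol too low.

Then the atoms. H6 and C2 trade places: H6 is on the side of O4 at the outset, C2 at the finish. The torsion angle O4-C1-N6-H6 is about 0° at the outset, 81° at the top and about -160° at the finish. The dihedral angle O4-C1-N6-C2 goes from about -175° at the outset to -56° at the top and to about -15° at the finish. At the top both groups on N6 lean toward O4, one on each face of the carbonyl plane. Now the lengths. At the top C1-N6 stands at 1.46 Å; it is 1.40 Å at the outset and 1.39 Å at the finish. The forecast of 1.44 Å for the axis at the saddle point came out 0.02 Å too short. At the top C1-O4 stands at 1.19 Å; it is 1.21 Å at the outset and 1.21 Å at the finish. At the outset the sum of the three bond angles at N6 is 360°, at the top about 345°, at the finish 352°. Last, the ring. The twist about N6-C2 (zero when flat) goes from about 15° at the outset to about 35° at the top and to about 55° at the finish. A turn about N6-C2 comes with the motion. That ends my reading of the path. Just one of the two paths over the top was calculated.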